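Two bonds have to be made and broken in `CC(=O)c1ccc([C:6]2=[CH:2][CH:7]=[CH:9][C@@H:5]2[SiH3:8])cc1>>CC(=O)c1ccc([C@@:6]2([SiH3:8])[CH:2]=[CH:7][CH:9]=[CH:5]2)cc1`: Si8-C6 forms and Si8-C5 breaks. Put in plain terms, one silyl group changes carbons, and the two carbons are neighbours in one five-membered ring.

Let me draw the left side out. C5 is the saturated ring carbon: it carries the silyl group and one hydrogen, and it is joined to C6 and C9 by single bonds. The two double bonds of the ring lie between C6 and C2 and between C7 and C9, so the ring is a cyclopentadiene. C6 also carries the aryl group, a benzene ring with an acetyl group para to the point of attachment.

Now the right side. C6 is the saturated ring carbon there, and it holds both the silyl group and the aryl group. C5 still has its hydrogen, but it is an alkene carbon now, and C2, C7 and C9 each still carry one hydrogen as well. The ring is a cyclopentadiene again, with its double bonds in new places. Shifting the silicon therefore means redrawing them. C5-C9 rises to a double bond and C2-C7 rises to a double bond. C6-C2 drops to a single bond and C7-C9 drops to a single bond. That is all the bookkeeping: no hydrogen changes its carbon, the acetyl group takes part in none of the changes, and the aryl group stays on C6.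

What I want to know next is how high a barrier stands between the two cyclopentadienes.

Each number in a solvent rests on single points at the gas-phase geometries, in electronic energy at B3LYP-D3(BJ)/def2-SVP, and is set against the gas phase; the barrier is counted from the minimum at the reactant end of the path; up to 0.5 kcal/mol counts as about the same. In the calculation, the shift of the silyl group from C5 to C6 has a barrier of 17.3 kcal/mol in the gas phase. The conductor-like model raises the barrier by 0.1 kcal/mol in acetonitrile and leaves it unchanged to the tenth of a kcal/mol in toluene: both count as about the same as in the gas phase. SMD raises the barrier by 0.2 kcal/mol in acetonitrile and raises it by 0.2 kcal/mol in toluene: both count as about the same as in the gas phase. Which of the two continuum models is used, the conductor-like one or SMD, moves the barrier by no more than 0.5 kcal/mol for either solvent. The charges are IAO charges. The labelled atoms are the ring carbons C2, C5, C6, C7 and C9 and the silicon Si8: Si8-C6 forms, Si8-C5 breaks, C5-C9 and C2-C7 rise to double bonds, and C6-C2 and C7-C9 drop to single bonds. At the transition state the labelled atoms bear about as much charge, signs aside, as at the reactant end of the path. In every 100 steps computed alike whose labelled atoms bear about as much charge, signs aside, at the transition state, acetonitrile in the conductor-like model lowers the barrier in 46, raises it in 18 and leaves it about the same in 36: this step belongs to the 36 with about the same barrier; in SMD acetonitrile leaves this step's barrier about the same.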